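I start at the reactant end, with every bond still as drawn. The molecule is `C[C:2](C[CH:7]=O)=[C:1](N)N`. I read it atom by atom. C1 carries two amino groups and is joined to C2 by a double bond. C2 also carries a methyl group and a methylene group. That methylene group leads on to C7, the aldehyde carbon, which holds H7 and a doubly bonded oxygen.

Now the product, `C[C@:2]1([CH:1](N)N)C[C:7]1=O`. C2 and C7 are joined there, and the methylene carbon sits between them, so the ring as drawn has three members and keeps the carbonyl group on C7. H7 has left C7 and stands on C1.

I list the changes. C2-C7 forms. C1-H7 forms. C7-H7 breaks. C1-C2 drops to a single bond. The reacting atoms C1, C2, C7 and H7 make a ring of four atoms at the transition state.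

What is open? Do the ring closure and the hydrogen shift run side by side, or one after the other? Where on the path does the transition state lie? How high is the barrier?

I fix my conventions and then walk. For bonding, the charges are IAO charges and the bond orders are of Wiberg's kind, in the IAO basis. For energies, the level is B3LYP-D3(BJ)/def2-SVP in the gas phase and the energies are given in electronic energy, unless something else is named; a barrier is counted from the minimum at the reactant end of the path.

My opening look is at the gap between C2 and C7, and at where H7 stands. The calculation finds that at 1% of the stretch of the path in which the bonds change the electronic energy at B3LYP-D3(BJ)/def2-SVP in the gas phase is 22.8 kcal/mol above the minimum at the reactant end of the path, with C1-H7 at 2.43 Å (bond order 0.01), C2-C7 at 2.11 Å (0.17), C7-H7 at 1.12 Å (0.89).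

Next I want the sequence itself. As for the ring bond against the new bond to hydrogen, along the path C2-C7 changes before C1-H7. As for the aldehyde bond to hydrogen, along the path C7-H7 lags behind C2-C7. For the two bonds of H7, along the path C7-H7 and C1-H7 change together. I also note that the path has a single stage.

Where is the top? In the computed path the transition state lies at 73% of the stretch of the path in which the bonds change. I take the markers of the hydrogen shift beside it: C7-H7 is half changed at 73% of that stretch, and C1-H7 is half changed at 76% of that stretch. For the ring closure, C2-C7 is half changed at 40% of that stretch.

Now I go to the product end and look at the same three bonds again, with my eye on H7. There at 98% of the stretch of the path in which the bonds change the electronic energy at B3LYP-D3(BJ)/def2-SVP in the gas phase is 45.8 kcal/mol above the minimum at the reactant end of the path, with C1-H7 at 1.14 Å (bond order 0.86), C2-C7 at 1.49 Å (0.90), C7-H7 at 1.91 Å (0.05).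

One question is left, the height of the top. The path's own saddle point stands for a 65.2 kcal/mol barrier in electronic energy above the minimum at the reactant end of the path at B3LYP-D3(BJ)/def2-SVP in the gas phase. The single-point energy on the same geometries yields a 66.8 kcal/mol barrier in electronic energy above the minimum at the reactant end of the path at ωB97M-V/def2-TZVP//B3LYP-D3(BJ)/def2-SVP in the gas phase.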